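The question is this: for the step `CC(=O)[C:7](C)=[N+:4]=[N-:8].C[C:5]#[C:3]c1cccnc1>>CC(=O)[C@@:7]1(C)[N:4]=[N:8][C:3](c2cccnc2)=[C:5]1C`, how high is the barrier, how long are the two forming bonds at the transition state, and where does that transition state stand along the path?

On seeing the structures the forecaster thought that C7-C5 and N8-C3 would form in one transition state but not evenly. As drawn, from left to right, this step is a 1,3-dipolar cycloaddition of a diazo compound to an alkyne. Partner A is `CC(=O)[C:7](C)=[N+:4]=[N-:8]`, which bears N4, C7 and N8, and partner B is `C[C:5]#[C:3]c1cccnc1`, which bears C3 and C5.

In the drawing C7 carries a methyl group and an acetyl group, and it is bonded to N4, which is bonded to the terminal N8. The alkyne carries a methyl group on C5 and a pyridine ring on C3. Two bonds form, C7-C5 and N8-C3, and C7, N4, N8, C3 and C5 close a ring of five atoms in the product, with C7 as a quaternary centre.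

The forecaster reasoned that the acetyl group would withdraw electron density from the diazo unit and make it less reactive. It expected this stabilised unit to raise the barrier. The forecaster thought that building a quaternary centre at C7 should add to the cost. It expected the alkyne to pay a distortion cost of its own. From these costs the forecaster inferred one figure for the barrier.

For the geometry the forecaster expected an uneven transition state with C7-C5 the shorter of the two forming bonds. It reasoned that the pyridine ring would polarise the triple bond and make C5 the more nucleophilic alkyne carbon. It judged N8 to be a weaker nucleophile toward C3. The forecaster expected N8-C3 to stay the longer of the pair for that reason. The forecaster assumed that both bond orders would stand roughly midway at this geometry. It concluded that the transition state should be central on the path.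

The calculated path answers these points in turn. The path has a single stage. The transition state is the one with the acetyl carbonyl group s-trans to the C7-N4 double bond, and its reacting atoms form a ring of five atoms. This saddle point carries a single imaginary frequency of 434i cm-1. Of the stretching of the two forming bonds in the imaginary mode, C7-C5 makes up 59%, and of the stretching of the two forming bonds in the imaginary mode, N8-C3 makes up 41%.

Take the carbon-carbon contact: the optimised structure has C7-C5 measuring 2.28 Å at the transition state. The forecast of 2.25 Å for C7-C5 turned out 0.03 Å too short, which counts as a hit. Across the forming ring, the same geometry shows N8-C3 measuring 2.23 Å. The forecast of 2.55 Å for N8-C3 turned out 0.32 Å too long. The closed ring of the product has C7-C5 measuring 1.51 Å at the product end of the path and N8-C3 measuring 1.43 Å.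

The charges are IAO charges and the bond orders are of Wiberg's kind, in the IAO basis, at B3LYP-D3(BJ)/def2-SVP. The bond order of C7-C5 at the transition state, 0.28, and that of N8-C3, 0.28, are about the same. The old framework of the two partners shows a C7-N4 bond order of 1.23 at the transition state, a C5-C3 bond order of 2.39 and an N4-N8 bond order of 2.27. How far have the forming bonds come on the way to the product? C7-C5 stands at 29% of its change in bond order, and N8-C3 stands at 26% of its change in bond order. On average the two forming bonds stand at 27% of their change in bond order. The blind forecast that the transition state would be central does not hold: the transition state is early.

The charges come next. On the diazo carbon the calculation has C7 with a charge of -0.10 e at the reactant end of the path and C7 with a charge of -0.01 e at the transition state. On the methyl-bearing alkyne carbon the path has C5 with a charge of -0.01 e at the reactant end of the path and C5 with a charge of -0.05 e at the transition state. Between the molecules, partner A has given up 0.06 e of charge at the transition state, and partner B has taken up 0.06 e of charge at the transition state.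

Energies come last, once the structures are settled. Unless something else is named, an energy here is an electronic energy at ωB97M-V/def2-TZVP on geometries from B3LYP-D3(BJ)/def2-SVP in the gas phase and a barrier is counted from the complex of the two partners. Between the two ends the calculation reaches a reaction energy of -41.9 kcal/mol in electronic energy between the minima at the two ends of the path at ωB97M-V/def2-TZVP//B3LYP-D3(BJ)/def2-SVP in the gas phase. The price of bending the partners into the saddle-point geometry is the next question. The electronic distortion energy of partner A at B3LYP-D3(BJ)/def2-SVP in the gas phase, 20.0 kcal/mol, is larger than that of partner B, 13.9 kcal/mol. Against this distortion stands an electronic interaction energy of -19.4 kcal/mol between the two distorted partners at the transition state at B3LYP-D3(BJ)/def2-SVP in the gas phase. The 20.0 kcal/mol of electronic energy to distort partner A, the 13.9 kcal/mol of electronic energy to distort partner B and the electronic interaction energy of -19.4 kcal/mol between them add up to the barrier of 14.5 kcal/mol in electronic energy above the separated molecules at B3LYP-D3(BJ)/def2-SVP in the gas phase. The height asked about in the question is a barrier that comes to 25.7 kcal/mol in electronic energy above the complex of the two partners at ωB97M-V/def2-TZVP//B3LYP-D3(BJ)/def2-SVP in the gas phase. The blind forecast of 24.0 kcal/mol for the barrier in electronic energy above the complex of the two partners at ωB97M-V/def2-TZVP//B3LYP-D3(BJ)/def2-SVP in the gas phase turned out 1.7 kcal/mol too low, which counts as a hit.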